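`COC[N+:2]([BH-:5](C)C)=[C:6](C)C>>COC[N:2]([B:5](C)C)[CH:6](C)C`

`COC(=O)C[N+:2]([BH-:5](C)C)=[C:6](C)C>>COC(=O)C[N:2]([B:5](C)C)[CH:6](C)C`

The two reactions drawn here belong to one class: read from left to right, each is a hydride shift from boron to carbon in the Lewis adduct of a borane and an imine.

Common to the methoxymethyl member and the (methoxycarbonyl)methyl member is everything around the reacting atoms. In each reactant N2 carries a formal positive charge and a double bond to C6, which bears two methyl groups. N2 is also bonded to B5, which carries a formal negative charge, two methyl groups and the hydrogen H5. The two formal charges stand on neighbouring atoms, and each reactant is neutral overall. In both reactions the new bond H5-C6 forms, B5-H5 breaks, and C6-N2 drops to a single bond. The one group that is changed stands on N2, next to B5 and C6, the two atoms between which H5 is handed over. In the methoxymethyl member that group is a methylene carrying a methoxy oxygen; in the (methoxycarbonyl)methyl member it is a methylene carrying a methyl ester. Its atoms take part in no drawn bond change. Each product has no formal charge: N2 is bonded to B5, to C6 and to the changed group, B5 holds its two methyl groups and three bonds in all, and C6, now bearing the former H5 and its two methyl groups, completes an isopropyl group.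

Every barrier below is an electronic energy at B3LYP-D3(BJ)/def2-SVP; one set of geometries, from the gas phase, serves both media; at 1.0 kcal/mol or less a gap counts as too close to call; the two barriers have the same kind of zero: the reactant at its lowest located minimum.

In the gas phase the barrier is 23.9 kcal/mol for the methoxymethyl member and 24.4 kcal/mol for the (methoxycarbonyl)methyl member: 0.5 kcal/mol apart, and so too close to call.

The methoxymethyl member comes to a barrier of 25.8 kcal/mol in a conductor-like polarizable continuum model of acetonitrile, the (methoxycarbonyl)methyl member to one of 27.3 kcal/mol; between the two lies a gap of 1.5 kcal/mol, the methoxymethyl member being the lower.

Going from the gas phase to the conductor-like model of acetonitrile, the barrier of the methoxymethyl member moves by +1.9 kcal/mol, that of the (methoxycarbonyl)methyl member by +2.9 kcal/mol: the gap (the (methoxycarbonyl)methyl member's barrier less the methoxymethyl member's) goes from +0.5 kcal/mol to +1.5 kcal/mol and so moves by 1.0 kcal/mol.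

For the 115 pairs counted in this class, which 80 reactions make up, the same change of medium moves a barrier by 2.7 kcal/mol in the median and a pair's gap by 0.5 kcal/mol, sizes without sign; eight of ten gaps move by 1.0 kcal/mol or less; 75 of the pairs have a gap that is called in the gas phase: in the conductor-like model of acetonitrile the order is kept in 65 of these, turned round in none and too close to call in 10; the count takes in this pair too.

As for a further pair of this class, the gap in the gas phase stands for the gap in the conductor-like model of acetonitrile, give or take 1.0 kcal/mol in eight cases of ten; a barrier by itself moves by 2.7 kcal/mol in the median, at least twice as far as a gap (0.5 kcal/mol); the 1.0 kcal/mol comes from the spread of the gaps' moves and says nothing of the error of the continuum model.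

This pair's gap moves by 1.0 kcal/mol, within the allowance of 1.0 kcal/mol; and an order that cannot be called in the gas phase is called in the conductor-like model of acetonitrile: the lower barrier is the methoxymethyl member's.

How often such an estimate holds was counted on some computed cases of the class; for further cases it may hold less often.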